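On seeing `C[B:6](C)[CH2:1][C:7](C(F)F)=[O:5]>>C[B:6](C)[O:5][C:7](C(F)F)=[CH2:1]`, the forecaster pictured boron B6 sliding from C1 over to O5 in a single motion. As drawn, from left to right, this step is a 1,3-shift of boron from carbon to oxygen in an alpha-boryl ketone.

The drawn structures give the frame for that motion. In the reactant, B6 carries two methyl groups and is bonded to the methylene carbon C1. C1 is joined to the carbonyl carbon C7, and C7 bears the difluoromethyl group and the doubly bonded oxygen O5. Boron has three bonds on both sides of the arrow: two to methyl carbons and one that moves. That moving bond ends on O5, which stands two bonds from C1 through C7. In the product, B6 is bonded to O5, and C1 is a methylene end doubly bonded to C7. B6-O5 forms and B6-C1 breaks. C1-C7 rises to a double bond, and C7-O5 drops to a single bond. The two fluorine atoms stay on the carbon attached to C7 and take no part in the bonds that change as drawn.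

The forecaster reasoned that trading a boron-carbon bond for a much stronger boron-oxygen bond would carry the step downhill. It reasoned that the empty orbital on trivalent boron would let a lone pair of O5 begin to coordinate while B6-C1 was still largely intact. That early coordination should hold the barrier down. Two features of this substrate were expected to act against it. The forecaster argued that the two methyl groups would slightly reduce the Lewis acidity of B6. It argued that the difluoromethyl group on C7 would withdraw electron density from the carbonyl and leave O5 a poorer donor toward boron. Each effect should add something to the barrier when compared with a bare case. The forecaster judged that the same fluorinated group would stabilise the developing double bond only marginally. From this balance the forecaster inferred one definite figure for the barrier.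

The forecaster concluded that a downhill step should not have a late transition state. The forecaster pictured a central saddle point. It expected B6-C1 to be moderately stretched there, and it expected B6-O5 to be fairly short already because of the early coordination. The forecaster inferred a definite length for each of these two bonds.

Attention now turns to the calculation, which places a saddle point between the two structures. The saddle point carries a single imaginary frequency of 389i cm-1. The height of the step comes next, and it needs a convention: the level is ωB97M-V/def2-TZVP//B3LYP-D3(BJ)/def2-SVP in the gas phase and the energies are given in electronic energy, unless something else is named; a barrier is counted from the minimum at the reactant end of the path. The climb comes out as a 14.4 kcal/mol barrier in electronic energy above the minimum at the reactant end of the path at ωB97M-V/def2-TZVP//B3LYP-D3(BJ)/def2-SVP in the gas phase. The blind forecast of 17.0 kcal/mol for the barrier in electronic energy above the minimum at the reactant end of the path at ωB97M-V/def2-TZVP//B3LYP-D3(BJ)/def2-SVP in the gas phase was 2.6 kcal/mol too high. Over the whole step the calculation finds a reaction energy in electronic energy between the minima at the two ends of the path at ωB97M-V/def2-TZVP//B3LYP-D3(BJ)/def2-SVP in the gas phase that comes to -17.9 kcal/mol.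

The distances can now be traced along the path. The path starts from B6-C1 measuring 1.61 Å at the reactant end of the path. The optimised transition state has B6-C1 measuring 1.84 Å at the transition state. The forecast of 1.95 Å for B6-C1 was 0.11 Å too long, which counts as a hit. For the bond to oxygen, the same structure has B6-O5 measuring 1.62 Å. The forecast of 1.85 Å for B6-O5 was 0.23 Å too long. The path closes at B6-O5 measuring 1.38 Å at the product end of the path.

A distance alone leaves open how far each bond has travelled. By bond order is meant the Wiberg bond order in the IAO basis, by charge the IAO charge, at B3LYP-D3(BJ)/def2-SVP. The saddle point shows B6-O5 with a bond order of 0.65 at the transition state and B6-C1 with a bond order of 0.59. Along the carbon-carbon-oxygen chain it has C1-C7 with a bond order of 1.29 and C7-O5 with a bond order of 1.42. Boron carries a charge of 0.36 e on B6 at the reactant end of the path, then a charge of 0.32 e on B6 at the transition state. O5 carries a charge of -0.38 e on O5 at the reactant end of the path, then a charge of -0.33 e on O5 at the transition state. Expressed as progress, B6-O5 has made 55% of its change in bond order, and B6-C1 has made 37% of its change in bond order. On average the two forming and breaking bonds stand at 46% of their change in bond order. On the position of the saddle point along the path, the blind forecast that the transition state would be central holds: the saddle point is central.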